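Which bonds change in `CC(=O)[N-:9]/[N+:4](C)=[N:3]/C.CO/[CH:8]=[CH:1]/C>>CO[C@@H:8]1[N:3](C)[N:4](C)[N:9](C(C)=O)[C@H:1]1C`, and how high is the barrier of this step?

Left of the arrow stands a chain of three nitrogens. N9 at one end carries an acetyl group and the formal negative charge, and a single bond joins it to N4. N4 in the middle carries a methyl group and the formal positive charge. N3 at the other end carries a methyl group and is joined to N4 by a double bond. The partner is an alkene with one substituent on each carbon: C8 bears a methoxy group through its oxygen, C1 bears a methyl group, and each of them also bears a hydrogen. As drawn, the methoxy and methyl groups stand trans across C8-C1.

The labels on the right of the arrow say how the partners join. N3 is bonded to C8, so the methyl-bearing end of the chain sits next to the methoxy carbon. N9 is bonded to C1, so the acetyl-bearing end sits next to the methyl-bearing carbon. N4 stays between N3 and N9. The product as drawn, `CO[C@H]1[C@H](C)N(C(C)=O)N(C)N1C`, is a saturated five-membered ring of three nitrogens and two carbons.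

Two bonds form, and both double bonds of the drawing are gone from the ring. No formal charge remains in the product, where each ring nitrogen has three single bonds. Every substituent stays on its atom, and C8 and C1 are stereocentres as drawn. N3-C8 and N9-C1 form in the same step, and the saddle point of this step has the endo shape. Endo and exo go by the alkene's methyl group here, and not by its ether group.

Energies are electronic, at B3LYP-D3(BJ)/def2-SVP; the barrier is counted from the complex of the two partners; each number in a solvent rests on single points at the gas-phase geometries and is set against the gas phase; 0.5 kcal/mol or less counts as about the same. For this endo saddle point the calculation gives a barrier of 20.1 kcal/mol in the gas phase. With the conductor-like model, acetonitrile lowers the barrier by 0.3 kcal/mol; toluene lowers it by 0.2 kcal/mol: both count as about the same as in the gas phase. With SMD, acetonitrile lowers the barrier by 0.4 kcal/mol; toluene lowers it by 0.7 kcal/mol: the first counts as about the same as in the gas phase. For each solvent the two continuum models, the conductor-like one and SMD, give barriers within 0.5 kcal/mol of each other. The charges are IAO charges. The labelled atoms are, as drawn, the chain nitrogens N3, N4 and N9 and the alkene carbons C8 and C1: N3-C8 and N9-C1 form, while N3-N4 and C8-C1 each drop to a single bond. At the transition state the labelled atoms bear 0.26 e less charge, signs aside, than at the reactant end of the path. Of every 100 steps computed alike whose labelled atoms bear over 0.10 e less charge, signs aside, at the transition state, acetonitrile in the conductor-like model lowers the barrier in 31, leaves it about the same in 35 and raises it in 34: this step is one of the 35 with about the same barrier; in SMD acetonitrile leaves this step's barrier about the same.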